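How high is the barrier in this step? `[Pd+:6]([c:5]1c(cnn1-c1ccccc1)C(=O)Nc1nc2c(cccc2)cc1)(<-[P:1](C(C)(C)C)(C(C)(C)C)C(C)(C)C)<-[OH:3][B-:2]([c:4]1ccc(F)cc1)(O)O>>[Pd:6](<-[OH:3][B:2](O)O)([c:5]1n(-c2ccccc2)ncc1C(=O)Nc1nc2ccccc2cc1)([c:4]1ccc(cc1)F)<-[P:1](C(C)(C)C)(C(C)(C)C)C(C)(C)C`

The step is the transmetalation of an aryl boronate to palladium. I start with the metal. Pd6 carries C5 of a pyrazole ring, and that ring holds a phenyl group on nitrogen and an amide leading to a quinoline. Pd6 also holds P1 and O3. The phosphine is tri-tert-butylphosphine, bound through P1. Now I look at boron. B2 carries O3, its other hydroxyl groups and the fluorophenyl ring through C4. The drawing leaves it out, but C4 bridges B2 and Pd6 from the start. I count the ring: Pd6, O3, B2 and C4 form a four-membered ring. The bond Pd6-C4 is completed, and C4-B2 is lost. A neural network potential named OrbMol v2 produced both energies and geometries.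

The forecaster, working from the drawing alone, took the start for a pre-organised, bridged contact, with C4 already leaning into the open site opposite P1. It reasoned that little reorganisation was needed, because no ligand had to leave and the ring through Pd6, O3, B2 and C4 already existed. The electron-rich bond from boron to carbon in the anionic boronate looked like a good nucleophile toward the cationic metal, which pointed to a modest barrier, with some cost from ring strain, from placing C4 opposite a strongly donating phosphine, and from the crowded tert-butyl groups. It judged that the para fluorine would hardly matter. At the saddle point it pictured boron beginning to planarise and a fairly late approach of palladium to carbon. The final form, a neutral diaryl palladium holding boric acid weakly through O3, had lost its charge separation and gained a strong metal-aryl bond, so the step looked clearly downhill, though the cis aryls and the aryl opposite the phosphine limited the gain.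

Now I open the calculation. The potential was built to copy ωB97M-V with def2-TZVPD. I take the energies first. The zero is the first minimum, in gas-phase electronic energy. The calculation gives a 7.4 kcal/mol barrier. One initial conformer stands behind the barrier. I hold the forecast against it. On the barrier the forecaster gave 10.0 kcal/mol, which is 2.6 kcal/mol too high. The end lies 6.2 kcal/mol below the start. That leaves 13.6 kcal/mol for the reverse step. The guess for the end minus the start, -15.0 kcal/mol, proved 8.8 kcal/mol too low.

I follow the atoms next. In the starting form Pd6-C4 is 2.36 Å, at the top of the barrier 2.15 Å, in the final form 2.05 Å. For the forming bond at the transition state the guess came to 2.20 Å, 0.05 Å too long. In the starting form C4-B2 is 1.66 Å, at the top of the barrier 1.98 Å. On the breaking bond at the saddle point the forecaster named 1.90 Å, which is 0.08 Å too short. My attention goes to the metal now. At the top of the barrier the four atoms on Pd6 pair off, C4 across from P1 and O3 across from C5. At the top of the barrier the angle P1-Pd6-C4 is 174°, in the final form 173°. I check the four-membered ring too. In the starting form the angle Pd6-C4-B2 is 82°, at the top of the barrier 78°. Pd6-O3 runs from 2.12 Å in the starting form to 2.16 Å at the top of the barrier. I finish with the phosphine. Pd6-P1 goes from 2.37 Å through 2.43 Å at the top of the barrier to 2.51 Å. Only this step of the coupling was computed, starting from the bound boronate.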